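Start with what sits at the reacting atoms in `CC[c:11]1[cH:9][cH:2][cH:7][c:12]([O:5][CH2:6][CH:8]=[CH2:3])[cH:10]1`: an ethyl group stands on ring carbon C11, and O5 stands on ring carbon C12, with an allyl chain running from O5 through C6 and C8 to the terminal methylene carbon C3. Between C11 and C12 lies C10, a ring carbon with one hydrogen. The product side is `CC[C:11]1=[CH:9][CH:2]=[CH:7][C:12](=[O:5])[C@H:10]1[CH2:3][CH:8]=[CH2:6]`. The step drawn here, read from left to right, is a Claisen-type [3,3]-sigmatropic rearrangement of an allyl vinyl or allyl aryl ether, sulfide or amine.

What is the molecule on the left? It is a benzene ring with two substituents, the ethyl group and the allyl ether oxygen. And on the right? It is a cyclohexadienone, a six-membered ring with one ketone and two carbon-carbon double bonds.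

Which bond is new? C10-C3 forms, which puts the allyl chain on the ring through its former terminal carbon. Which bond is gone? O5-C6 breaks. At the oxygen, C12-O5 rises to a double bond, while C10-C12 and C11-C10 each drop to a single bond. C9-C11 and C7-C2 rise to double bonds, and C2-C9 and C7-C12 each drop to a single bond. In the chain, C6-C8 rises to a double bond and C8-C3 drops to a single bond, leaving C6 as the new methylene end. On the product side, C10 has four single bonds, to its hydrogen, C3, C11 and C12, and the ethyl group stands on C11, a carbon of the C9-C11 double bond.

A reaction energy is the difference between the reactant and the product, each at its lowest located minimum; the geometries come from B3LYP-D3(BJ)/def2-SVP and stay the same at both levels; the comparison is of electronic energies in the gas phase. At M06-2X/def2-TZVP this step's reaction energy is 10.7 kcal/mol; at ωB97M-V/def2-TZVP it is 7.8 kcal/mol, a shift of -2.9 kcal/mol. Among the 2,197 steps counted for this class, the shift has a median of -2.6 kcal/mol, eight of ten from -3.4 kcal/mol to -1.4 kcal/mol; this step, one of those counted, lies inside that span. As to a further step of the class, the class's rule gives that step's reaction energy at ωB97M-V/def2-TZVP as the one at M06-2X/def2-TZVP less 2.6 kcal/mol, allowing 1.2 kcal/mol (how far that span reaches from its median); the margin tells how well the one level can stand in for the other in this class, not how accurate either is. Worked on this step, 10.7 kcal/mol less 2.6 kcal/mol makes 8.1 kcal/mol; at ωB97M-V/def2-TZVP the calculation gives 7.8 kcal/mol; the difference, 0.3 kcal/mol, is inside the margin.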